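`Fc1c(F)c(F)c([N:2]=[N+:1]=[N-:8])c(F)c1F.O=C1OC[CH:5]=[CH:3]1`

Five reacting atoms make up the ring in which the bonds change: N2, N1 and N8 of the azide, and C3 and C5 of the carbon-carbon double bond in the cyclic ester. The change as drawn is `Fc1c(F)c(F)c([N:2]=[N+:1]=[N-:8])c(F)c1F.O=C1OC[CH:5]=[CH:3]1>>O=C1OC[C@@H:5]2[N:8]=[N:1][N:2](c3c(F)c(F)c(F)c(F)c3F)[C@H:3]12`. As drawn, from left to right, this step is a 1,3-dipolar cycloaddition of an azide to an alkene.

Read the azide along its chain. N2 carries the aryl ring with its five fluorine atoms, N1 stands in the middle with a formal positive charge, and N8 stands at the open end with a formal negative charge. In the other molecule, C3 is bonded to the carbonyl carbon and C5 to the methylene carbon, and each of the two carries one hydrogen.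

N2-C3 forms and N8-C5 forms, and these two new bonds close a ring of the three azide nitrogens with C3 and C5. N2-N1 drops to a single bond, and C3-C5 drops to a single bond. No atom leaves: the drawn product holds every atom of both molecules, and its two fused rings share C3-C5. The formal charges of the azide are gone from the drawing.

The two distances to watch along the path are N2-C3 and N8-C5. By bond order is meant the Wiberg bond order in the IAO basis. What follows is electronic energy at B3LYP-D3(BJ)/def2-SVP in the gas phase, with each barrier counted from the complex of the two partners, wherever nothing else is named. What do N2-C3 and N8-C5 measure at the opening of the stretch in which they change, and what is the energy there? 4% of the way along the stretch of the path in which the bonds change, the electronic energy at B3LYP-D3(BJ)/def2-SVP in the gas phase lies 11.0 kcal/mol above the complex of the two partners; N2-C3 measures 2.51 Å (bond order 0.05), N8-C5 measures 2.56 Å (0.06).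

Where on the path does the transition state lie? The transition state lies at 48% of the stretch of the path in which the bonds change.

How high is it? The calculation puts the climb at a 21.5 kcal/mol barrier in electronic energy above the complex of the two partners at B3LYP-D3(BJ)/def2-SVP in the gas phase. Beside that figure stands a 24.7 kcal/mol barrier in electronic energy above the complex of the two partners at ωB97M-V/def2-TZVP//B3LYP-D3(BJ)/def2-SVP in the gas phase.

How far have N2-C3 and N8-C5 come at that point, taken as a pair? Early or late is judged here by the bond orders: on average the two forming bonds have come 38% of their way at the transition state (early under 40%, late over 60%), which makes it early; the place on the way, in per cent of the stretch, is a second measure. The path has a single stage.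

What do N2-C3 and N8-C5 measure where the stretch closes, and where does the energy stand? 100% of the way along the stretch of the path in which the bonds change, the electronic energy at B3LYP-D3(BJ)/def2-SVP in the gas phase lies 5.6 kcal/mol below the complex of the two partners; N2-C3 measures 1.58 Å (bond order 0.87), N8-C5 measures 1.52 Å (0.95). From the point at 100% of that stretch the energy has 6.6 kcal/mol yet to fall to the minimum at the product end of the path. The whole step comes with a -12.2 kcal/mol reaction energy in electronic energy between the minima at the two ends of the path at B3LYP-D3(BJ)/def2-SVP in the gas phase.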